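I start with what is drawn. The first reactant is `C[C:2]1=[N:1][O:9][C:5]([CH3:6])(O)C1`, a ring of five atoms. C5 carries a hydroxyl group, the ring oxygen O9 and the carbon C6. C2 carries a methyl group and a double bond to N1. The whole step reads `C[C:2]1=[N:1][O:9][C:5](O)([CH3:6])C1>>C[C:2]1([CH3:6])C[C-:5](O)[O+:9]=[N:1]1`. Two bonds are redrawn. C5-C6 breaks. C6-C2 forms. The reacting atoms C5, C6 and C2, with the ring's methylene carbon, make a ring of four at the saddle point. C6 is the carbon that travels.

Now the second reactant, `C[CH2:6][C:5]1(O)C[C:2](C)=[N:1][O:9]1`. One thing is changed. In the hydrogen member C6 is a plain methyl carbon. In the methyl member C6 bears a further methyl group, and an ethyl group moves. The change sits directly on the atom that gives up one bond and takes on another. The groups on C5, C2, N1 and O9 are as they were.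

What would one say from the structures alone? The forecaster pictured C6 as bridging C5 and C2 at the saddle point, partly bonded to both. It reasoned that an added alkyl group on the bridging carbon should support that partial bonding by donating electron density. The forecaster thought that the added group would also meet the neighbours on C2 and C5, but that this cost should stay small and should not overturn the electronic advantage. It therefore expected the ethyl shift to have the somewhat lower barrier, by a small gap.

I need energies now. A word on convention: energies are given in electronic energy at ωB97M-V/def2-TZVP//B3LYP-D3(BJ)/def2-SVP in the gas phase, unless something else is named, and a barrier is counted from the minimum at the reactant end of the path. For the pair the calculation gives this result: the barrier in electronic energy above the minimum at the reactant end of the path at ωB97M-V/def2-TZVP//B3LYP-D3(BJ)/def2-SVP in the gas phase of the methyl member lies 1.2 kcal/mol below that of the hydrogen member. On the direction: the blind forecast that the methyl member would have the lower barrier holds: the barrier in electronic energy above the minimum at the reactant end of the path at ωB97M-V/def2-TZVP//B3LYP-D3(BJ)/def2-SVP in the gas phase for the hydrogen member, 84.9 kcal/mol, is higher than that for the methyl member, 83.7 kcal/mol. On the size of the gap: the blind forecast of 1.5 kcal/mol for the gap by which the methyl member would lie below the other, both barriers taken in electronic energy above the minimum at the reactant end of the path at ωB97M-V/def2-TZVP//B3LYP-D3(BJ)/def2-SVP in the gas phase, came out 0.3 kcal/mol too large, which counts as a hit.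

Next, where does the step end? The calculation finds that the reaction energy in electronic energy between the minima at the two ends of the path at ωB97M-V/def2-TZVP//B3LYP-D3(BJ)/def2-SVP in the gas phase for the hydrogen member, 53.7 kcal/mol, and that for the methyl member, 53.7 kcal/mol, are about the same. On position along the path, the transition state is late in both members.

Now the saddle points, bond by bond. One note on terms: bond orders are Wiberg bond orders in the IAO basis, at B3LYP-D3(BJ)/def2-SVP. I clear the common ground, where the calculation finds that the two members are about the same in the C6-C2 distance, the share of its change in bond order that C6-C2 has made and the share of its change in bond order that C5-C6 has made, all at the transition state. That leaves the bond from which C6 departs. The calculation gives 2.08 Å for C6-C2 and 2.37 Å for C5-C6 at the transition state of the hydrogen member. For the other one it gives 2.11 Å for C6-C2 and 2.43 Å for C5-C6 at the transition state of the methyl member. Side by side, C5-C6 at the transition state of the methyl member, 2.43 Å, is longer than that bond at the transition state of the hydrogen member, 2.37 Å.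

And the C5-C6 distance against the barrier in this pair? In this pair the lower barrier in electronic energy above the minimum at the reactant end of the path at ωB97M-V/def2-TZVP//B3LYP-D3(BJ)/def2-SVP in the gas phase goes with the longer C5-C6 distance at the transition state.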